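How high is the barrier of this step, and which of its numbers should I quote?

Let us begin with the drawing: `C=C/[CH:6]=[CH:8]\[CH:9]=[C:1](\F)[CH2:5]c1ccccc1>>C=C[CH2:6]/[CH:8]=[CH:9]\[C:1](F)=[CH:5]\c1ccccc1`. C5 carries the phenyl ring and the hydrogen H5. Its neighbour C1 carries the fluorine. At the other end of the chain, C6 carries the vinyl group. H5-C5 breaks and H5-C6 forms. C1-C9 drops to a single bond and C8-C6 drops to a single bond; C5-C1 rises to a double bond and C9-C8 rises to a double bond.

As drawn, from left to right, this step is a [1,5]-sigmatropic hydrogen shift.

From these structures one would expect a carbon-hydrogen bond to be partly broken at the saddle point. The forecaster reasoned that the phenyl group on C5 would weaken that bond and stabilise the transition state. It reasoned that the fluorine on C1 would have only a slight effect. The forecaster thought the vinyl group on C6 would stabilise the reactant and counter the phenyl effect a little. The forecaster argued that the reactant would lose its vinyl conjugation and the product would gain conjugation of the ring with the C5-C1 double bond. It judged phenyl conjugation to be worth slightly more than vinyl conjugation. One would then expect an exothermic step.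

Now for the numbers. One saddle point can carry several barriers, each correct for its own kind of energy and its own zero, so we will take them in turn. Before we count anything, the level is ωB97M-V/def2-TZVP//B3LYP-D3(BJ)/def2-SVP in the gas phase and the energies are given in electronic energy, unless something else is named; a barrier is counted from the reactant at its lowest located minimum.

The calculation gives a barrier in electronic energy above the reactant at its lowest located minimum at ωB97M-V/def2-TZVP//B3LYP-D3(BJ)/def2-SVP in the gas phase that comes to 42.1 kcal/mol. The blind forecast of 30.0 kcal/mol for the barrier in electronic energy above the reactant at its lowest located minimum at ωB97M-V/def2-TZVP//B3LYP-D3(BJ)/def2-SVP in the gas phase came out 12.1 kcal/mol too low.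

Taking in zero-point energy, we reach a barrier in electronic energy with zero-point energy above the reactant at its lowest located minimum at ωB97M-V/def2-TZVP//B3LYP-D3(BJ)/def2-SVP in the gas phase that comes to 38.7 kcal/mol. The enthalpy of activation is the difference in enthalpy between the saddle point and the reactant: the electronic energy plus zero-point and thermal energy and the pressure-volume term. For that quantity the calculation has a barrier in enthalpy above the reactant at its lowest located minimum at ωB97M-V/def2-TZVP//B3LYP-D3(BJ)/def2-SVP in the gas phase that comes to 38.1 kcal/mol. Free energy is the next kind, and here we find a barrier in free energy (harmonic, 1 atm) above the reactant at its lowest located minimum at ωB97M-V/def2-TZVP//B3LYP-D3(BJ)/def2-SVP in the gas phase that comes to 40.8 kcal/mol. Treating the low modes after Grimme brings us to a barrier in free energy (low modes after Grimme, 1 atm) above the reactant at its lowest located minimum at ωB97M-V/def2-TZVP//B3LYP-D3(BJ)/def2-SVP in the gas phase that comes to 39.9 kcal/mol. On the standard state, the harmonic treatment shows a barrier in free energy (harmonic, 1 M) above the reactant at its lowest located minimum at ωB97M-V/def2-TZVP//B3LYP-D3(BJ)/def2-SVP in the gas phase that comes to 40.8 kcal/mol, and the treatment after Grimme shows a barrier in free energy (low modes after Grimme, 1 M) above the reactant at its lowest located minimum at ωB97M-V/def2-TZVP//B3LYP-D3(BJ)/def2-SVP in the gas phase that comes to 39.9 kcal/mol.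

Then there is the zero of the count. Every barrier so far starts from the reactant at its lowest located minimum. The path itself begins at a minimum of its own, and from there we have a barrier in electronic energy above the minimum at the reactant end of the path at ωB97M-V/def2-TZVP//B3LYP-D3(BJ)/def2-SVP in the gas phase that comes to 36.4 kcal/mol.

Where does the step lead?

The path ends with a -2.5 kcal/mol reaction energy in electronic energy between the minima at the two ends of the path at ωB97M-V/def2-TZVP//B3LYP-D3(BJ)/def2-SVP in the gas phase.

Next comes a -3.2 kcal/mol reaction energy in electronic energy between the minima at the two ends of the path at B3LYP-D3(BJ)/def2-SVP in the gas phase.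

The step closes with a 3.4 kcal/mol reaction energy in electronic energy between the separate, relaxed molecules of the two sides at ωB97M-V/def2-TZVP//B3LYP-D3(BJ)/def2-SVP in the gas phase.

The blind forecast of -3.0 kcal/mol for the reaction energy in electronic energy between the separate, relaxed molecules of the two sides at ωB97M-V/def2-TZVP//B3LYP-D3(BJ)/def2-SVP in the gas phase came out 6.4 kcal/mol too low.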